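`CCOC(=O)[C:2]1=[CH:4][CH2:8][S:9](=O)(=O)[C@@H:5]1C`

A: Two bonds have to break, C8-S9 and C5-S9, and none has to form. Both run to S9, which leaves with its two oxygens as `O=[S:9]=O`.

B: And the carbons that let go of the sulfur?

A: They rearrange their orders. C8-C4 rises to a double bond, C2-C5 rises to a double bond, and C4-C2 drops to a single bond.

B: What is the frame in which this happens?

A: A five-membered ring of four carbons and one sulfur, with one double bond in it. Walk around it by the labels: C2 is double-bonded to C4, C4 is joined to C8, C8 to S9, S9 to C5, and C5 back to C2. For the ethoxycarbonyl member the whole change reads `CCOC(=O)[C:2]1=[CH:4][CH2:8][S:9](=O)(=O)[C@@H:5]1C>>CCOC(=O)/[C:2]([CH:4]=[CH2:8])=[CH:5]\C.O=[S:9]=O`. The open chain that remains is the diene `C=C/C(=C/C)C(=O)OCC`.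

B: Where do the atoms of the ring end up in that chain?

A: C8 is the methylene end of the diene. C5 is the opposite end and keeps its methyl group, which every member has. C2 and C4 are the two inner carbons.

B: And what varies from member to member?

A: One position, the group on C2. That atom is bonded to C4 and to C5. C8 lies one bond past C4, and S9 lies one bond past C5. The group therefore stands directly on the carbon between the two halves of the reacting unit.

B: Sort the members for me, from the drawings alone.

A: The plainest criterion is the atom that joins the group to C2. It is an oxygen in three members: acetoxy `CC(=O)OC1=CCS(=O)(=O)[C@@H]1C`, methoxycarbonyloxy `COC(=O)OC1=CCS(=O)(=O)[C@@H]1C` and isopropoxy `CC(C)OC1=CCS(=O)(=O)[C@@H]1C`. In the first two of these that oxygen goes on to a carbonyl carbon, and in isopropoxy it goes on to a saturated carbon. The joining atom is a carbon in the other five members.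

B: Are those five all alike?

A: They split three ways. The ethoxycarbonyl member has a carbonyl carbon on C2, and the 4-methoxyphenyl member `COc1ccc(C2=CCS(=O)(=O)[C@H]2C)cc1` has a ring carbon there. Methyl `CC1=CCS(=O)(=O)[C@@H]1C`, isopropyl `CC(C)C1=CCS(=O)(=O)[C@H]1C` and (methoxycarbonyl)methyl `COC(=O)CC1=CCS(=O)(=O)[C@@H]1C` have a saturated carbon there, and in the last of these a methylene stands between the ring and the ester group.

B: Then two questions are open. How high is the climb for each member, and which other quantity changes from member to member along with it?

A: As a convention, energies are given in electronic energy at ωB97M-V/def2-TZVP//B3LYP-D3(BJ)/def2-SVP in the gas phase, unless something else is named, and a barrier is counted from the minimum at the reactant end of the path. Let us go through the members in pairs. Setting the ester group beside the acetoxy group, the calculation finds that the barrier in electronic energy above the minimum at the reactant end of the path at ωB97M-V/def2-TZVP//B3LYP-D3(BJ)/def2-SVP in the gas phase for the ethoxycarbonyl member, 33.6 kcal/mol, is higher than that for the acetoxy member, 32.4 kcal/mol.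

B: Now the two groups that both contain a methoxycarbonyl unit?

A: There the computed picture is that the barrier in electronic energy above the minimum at the reactant end of the path at ωB97M-V/def2-TZVP//B3LYP-D3(BJ)/def2-SVP in the gas phase for the methoxycarbonyloxy member, 31.4 kcal/mol, and that for the (methoxycarbonyl)methyl member, 31.1 kcal/mol, are about the same.

B: Methyl and isopropyl?

A: For this pair, the barrier in electronic energy above the minimum at the reactant end of the path at ωB97M-V/def2-TZVP//B3LYP-D3(BJ)/def2-SVP in the gas phase for the methyl member, 33.4 kcal/mol, and that for the isopropyl member, 32.6 kcal/mol, are about the same.

B: That leaves the aryl group and the isopropoxy group.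

A: In the computed energies, the barrier in electronic energy above the minimum at the reactant end of the path at ωB97M-V/def2-TZVP//B3LYP-D3(BJ)/def2-SVP in the gas phase for the 4-methoxyphenyl member, 32.6 kcal/mol, and that for the isopropoxy member, 31.9 kcal/mol, are about the same. The eight members span a range of 2.5 kcal/mol between the lowest and the highest value of the barrier in electronic energy above the minimum at the reactant end of the path at ωB97M-V/def2-TZVP//B3LYP-D3(BJ)/def2-SVP in the gas phase in the series.

B: One quantity at a time, then. What charge does C2, the atom bearing the group, have in each reactant?

A: As for the scheme, the bond orders are of Wiberg's kind, in the IAO basis and the charges are IAO charges, at B3LYP-D3(BJ)/def2-SVP. Member by member, in rising order of the charge on C2 at the reactant end of the path: the ethoxycarbonyl member, -0.05 e; the 4-methoxyphenyl member, 0.00 e, and the (methoxycarbonyl)methyl member, 0.01 e, and the isopropyl member, 0.01 e, and the methyl member, 0.02 e, about the same; the acetoxy member, 0.19 e, and the methoxycarbonyloxy member, 0.19 e, and the isopropoxy member, 0.20 e, about the same.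

B: Can those charges be used as a line against the barriers?

A: Across the series the barrier in electronic energy above the minimum at the reactant end of the path at ωB97M-V/def2-TZVP//B3LYP-D3(BJ)/def2-SVP in the gas phase shows no usable straight-line relation with the charge on C2 at the reactant end of the path.

B: What about C5, the carbon that parts from S9, at the top of the path?

A: Going through all eight, in rising order of the charge on C5 at the transition state: the isopropoxy member, -0.22 e; the acetoxy member, -0.19 e, and the isopropyl member, -0.19 e, and the methyl member, -0.19 e, and the 4-methoxyphenyl member, -0.18 e, and the methoxycarbonyloxy member, -0.18 e, and the (methoxycarbonyl)methyl member, -0.17 e, about the same; the ethoxycarbonyl member, -0.13 e.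

B: Now the two breaking bonds. Where on the path does the saddle point stand?

A: The transition state is central in all eight members.

B: What are the distances when oxygen joins the group to C2?

A: The optimised structures have lengths of 2.40 Å for C8-S9 and 2.21 Å for C5-S9 at the transition state of the acetoxy member, lengths of 2.33 Å for C8-S9 and 2.27 Å for C5-S9 at the transition state of the methoxycarbonyloxy member and lengths of 2.42 Å for C8-S9 and 2.10 Å for C5-S9 at the transition state of the isopropoxy member.

B: And with a carbonyl carbon or a ring carbon in that place?

A: The calculation shows lengths of 2.38 Å for C8-S9 and 2.27 Å for C5-S9 at the transition state of the ethoxycarbonyl member and lengths of 2.39 Å for C8-S9 and 2.18 Å for C5-S9 at the transition state of the 4-methoxyphenyl member.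

B: With a saturated carbon?

A: Those structures have lengths of 2.42 Å for C8-S9 and 2.17 Å for C5-S9 at the transition state of the methyl member, lengths of 2.42 Å for C8-S9 and 2.18 Å for C5-S9 at the transition state of the isopropyl member and lengths of 2.38 Å for C8-S9 and 2.20 Å for C5-S9 at the transition state of the (methoxycarbonyl)methyl member.

B: Take two of the oxygen-joined members. How far has each bond come in the methoxycarbonyloxy member?

A: In that structure, C8-S9 and C5-S9 are about equally far along at the transition state of the methoxycarbonyloxy member.

B: And in the isopropoxy member?

A: Here, C8-S9 is further along than C5-S9 at the transition state of the isopropoxy member.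

B: Does the C5-S9 distance at the transition state go along with the barrier here?

A: Among the eight members, in four of the seven pairs that differ in both, the lower barrier in electronic energy above the minimum at the reactant end of the path at ωB97M-V/def2-TZVP//B3LYP-D3(BJ)/def2-SVP in the gas phase goes with the shorter C5-S9 distance at the transition state, in the other three with the longer: the two do not go one way together; in five further pairs the barrier differs though that distance does not.

B: Does the C8-S9 distance at the transition state go along with the barrier here?

A: Among the eight members, in six of the seven pairs that differ in both, the lower barrier in electronic energy above the minimum at the reactant end of the path at ωB97M-V/def2-TZVP//B3LYP-D3(BJ)/def2-SVP in the gas phase goes with the shorter C8-S9 distance at the transition state, in the other one with the longer; in five further pairs the barrier differs though that distance does not.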